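The question is which bonds have to be made and broken when the two molecules of `N#CC[N:3]=[N+:9]=[N-:4].CN(C)C(=O)[C:8]#[CH:2]>>CN(C)C(=O)[c:8]1[n:4][n:9][n:3](CC#N)[cH:2]1` combine, and what each reacting atom carries. As drawn, from left to right, this step is a 1,3-dipolar cycloaddition of an azide to an alkyne. Two bonds have to be made, N3-C2 and N4-C8, and the drawing marks none for breaking. N3-C2 joins the substituted end of the azide to the terminal carbon of the alkyne, while N4-C8 joins the unsubstituted end of the azide to the alkyne carbon that bears the carbonyl group. The azide is a chain of three nitrogens: N3 carries a methylene group that bears a cyano group, N9 in the middle has the formal positive charge, and N4 at the open end has the formal negative charge. In the alkyne, C2 carries a hydrogen and C8 carries the carbonyl carbon of a dimethylamide group. The two new bonds close a five-membered ring of C8, N4, N9, N3 and C2, and the product has no formal charges. C2-C8, a triple bond in the alkyne, and N9-N4, a double bond in the azide, are both ring bonds in the product. Nothing was optimised in a solvent model: the gas-phase geometries are kept, and the energy in such a model is computed on them as they are; each barrier stands above the separated molecules; the level is B3LYP-D3(BJ)/def2-SVP throughout, and the kind of energy is electronic. The barrier of this step is 11.1 kcal/mol in the gas phase, 12.3 kcal/mol in a conductor-like polarizable continuum model of acetonitrile: the change of medium shifts the barrier by +1.2 kcal/mol. Across the 486 steps counted in this class, the shift of the barrier has +2.0 kcal/mol as its median and +1.0 kcal/mol to +3.1 kcal/mol as the span of eight in ten; this step, itself counted, lies within that span. Turning to a further step of this class, add 2.0 kcal/mol to its barrier in the gas phase to estimate the one in the conductor-like model of acetonitrile, in most cases within 1.1 kcal/mol, the farthest that the span runs from its median; the margin takes up the spread of the shift: how near a continuum model comes to a real solvent is another matter; at 1.1 kcal/mol the margin is over half of the median's 2.0 kcal/mol: the rule says which way the barrier shifts rather than how far. With this step's own numbers the rule reads 11.1 kcal/mol plus 2.0 kcal/mol, or 13.1 kcal/mol; in the conductor-like model of acetonitrile the calculation finds 12.3 kcal/mol, and that leaves 0.8 kcal/mol, inside the margin; without the 2.0 kcal/mol of the rule the gap is 1.2 kcal/mol.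

How often such an estimate holds was counted on some computed cases of the class; for further cases it may hold less often.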